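I read the drawing before anything else. The reactant is `C/[CH:9]=[C:1](C)\[C:8](C)=[CH:2]\O`. It is a chain of four reacting carbons, C9, C1, C8 and C2. C9 carries a methyl group and a hydrogen. C1 and C8 each carry a methyl group. C2 carries a hydroxyl group and a hydrogen.

What must change? C2-C9 forms, and that gives a ring of four atoms. C8-C2 drops to a single bond. C8-C1 rises to a double bond. C1-C9 drops to a single bond. I commit to that list. It holds for both channels.

Where is the fork, then? There is none: the two channels are one and the same reaction, which makes the two new stereocentres, C9 and C2. Channel 2 is drawn as giving `CC1=C(C)[C@H](C)[C@@H]1O`. Channel 1 is drawn as giving `CC1=C(C)[C@H](O)[C@@H]1C`. The bonds are the same and the two products are mirror images. The reaction gives both enantiomers, and any gap between the channels' numbers comes only from the shapes of the structures computed, not from the hand drawn.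

Now the expectation from structures alone. The forecaster mistook this one reaction for two, and reasoned that the channels differ only in the sense in which the two termini turn. It thought that turning in the same sense would give the product of channel 1 and, mistakenly, that turning in opposite senses would give the product of channel 2; in fact both mirror images come from turning in the same sense. The forecaster argued that the same-sense closure should let the terminal lobes overlap in phase. It reasoned that the other closure would have to work against that phase relation or go by a biradical arrangement. The forecaster judged that the methyl and hydroxyl groups could not overturn this preference. The forecaster expected that channel 1 would have the lower barrier by a wide margin.

I turn to the saddle points. One note on the measure I use: bond orders are Wiberg bond orders in the IAO basis, at B3LYP-D3(BJ)/def2-SVP on the data set's geometries. On the new bond in channel 2: C2-C9 stands at 49% of its change in bond order at the transition state of channel 2. On the same bond in channel 1: C2-C9 stands at 50% of its change in bond order at the transition state of channel 1. Side by side, the share of its change in bond order that C2-C9 has made at the transition state of channel 1, 50%, and that at the transition state of channel 2, 49%, are about the same. On the position of each saddle point, the transition state is central in both channels.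

Next I need energies, and a convention comes with them: what follows is electronic energy at B3LYP-D3/TZVP in the gas phase wherever nothing else is named, with each barrier counted from the reactant as the data set optimised it on its own. The energies are the RGD1 data set's own, at B3LYP-D3/TZVP; the set assigned each saddle point to its reaction with a trained classifier and reports no path followed from any of them at a DFT level; bond orders and charges are ours, at B3LYP-D3(BJ)/def2-SVP on the data set's geometries.

How do the two sides of each channel compare? The calculation gives that the reaction energy in electronic energy at B3LYP-D3/TZVP in the gas phase (between the molecules of the two sides, each as the data set optimised it on its own) on channel 1, 7.2 kcal/mol, and that on channel 2, 7.2 kcal/mol, are about the same.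

How high are the two barriers? On the barriers, the blind forecast that channel 1 would have the lower barrier does not hold: the barrier in electronic energy at B3LYP-D3/TZVP in the gas phase (above the reactant as the data set optimised it on its own) on channel 1, 37.1 kcal/mol, and that on channel 2, 36.3 kcal/mol, are about the same. For the gap, the calculation gives that the barrier in electronic energy at B3LYP-D3/TZVP in the gas phase (above the reactant as the data set optimised it on its own) of channel 2 and that of channel 1 lie 0.8 kcal/mol apart, which counts as about the same. On the ranking, channel 2 and channel 1 are the same reaction, so there is no winner to name.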